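What happens at each atom when this ketene meets this aldehyde?

Start with the groups on the reacting atoms in `O=[C:4]=[CH:8]Cl.N#Cc1cccc([CH:1]=[O:6])c1>>N#Cc1cccc([C@@H:1]2[C@H:8](Cl)[C:4](=O)[O:6]2)c1`. On the left stand two molecules. The first is chloroketene: C8 bears a chlorine and a hydrogen and is doubly bonded to C4, and C4 is also doubly bonded to the ketene oxygen. The second is a benzaldehyde: C1 bears a hydrogen, is doubly bonded to O6 and is attached to a benzene ring, and on that ring a cyano group stands meta to the position that holds C1.

The step drawn here, read from left to right, is a [2+2] cycloaddition of a ketene with a carbonyl compound to a beta-lactone.

The right side is one molecule, and it contains a four-membered ring. Two bonds form: C8-C1 joins the chlorine-bearing carbon of the ketene to the aldehyde carbon, and C4-O6 joins the other ketene carbon to the aldehyde oxygen. C8-C4, double in the ketene, drops to a single bond. C1-O6, double in the aldehyde, also drops to a single bond. In the product, C4 is the carbonyl carbon of the lactone. C1 has four different substituents: a hydrogen, the benzene ring, O6 and C8. C8 also has four: a hydrogen, the chlorine, C1 and C4. The product is drawn with a definite configuration at both of these carbons.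

Reaction energies are differences between the separate, relaxed molecules of the two sides; one set of geometries, optimised at B3LYP-D3(BJ)/def2-SVP, serves both levels; the energies are electronic, in the gas phase. This step's reaction energy is -32.8 kcal/mol at M06-2X/def2-TZVP and -34.6 kcal/mol at ωB97M-V/def2-TZVP; the shift is -1.8 kcal/mol. Among the 383 steps counted for this class, the shift has a median of -1.7 kcal/mol, eight of ten from -2.2 kcal/mol to -1.2 kcal/mol; this step is among those counted and lies inside that span. With a further step of this class in hand, the class's rule gives that step's reaction energy at ωB97M-V/def2-TZVP as the one at M06-2X/def2-TZVP less 1.7 kcal/mol, give or take 0.5 kcal/mol, as far as that span reaches from the median; the margin is on the shift between the two levels alone, not on how accurate either level is. Applied to this step, the rule turns -32.8 kcal/mol into -34.5 kcal/mol (less 1.7 kcal/mol); at ωB97M-V/def2-TZVP the calculation gives -34.6 kcal/mol; the difference, 0.1 kcal/mol, is inside the margin.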